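`O=[N+]([O-])c1cccc([C:2]([CH:3]=[C:4]=[O:8])=[O:9])c1.C[C:1]#[CH:10]`

Ketone carbon C2 carries the aryl ring with its nitro group, and alkyne carbon C1 carries a methyl group, in `O=[N+]([O-])c1cccc([C:2]([CH:3]=[C:4]=[O:8])=[O:9])c1.C[C:1]#[CH:10]>>C[c:1]1[c:4](=[O:8])[cH:3][c:2](-c2cccc([N+](=O)[O-])c2)[o:9][cH:10]1`. As drawn, from left to right, this step is a [4+2] cycloaddition of an alpha-oxoketene with an alkyne to a 4H-pyran-4-one.

Ketene partner first, `[O:8]=[C:4]=[CH:3][C:2](=[O:9])c1cccc([N+](=O)[O-])c1`. Its reacting chain runs O9, C2, C3, C4. C2 is double-bonded to O9 and singly bonded to C3, and its third neighbour is a ring carbon of the aryl group. The nitro group stands meta to that ring carbon, with the formal plus on nitrogen and the formal minus on one oxygen. C3 bears one hydrogen and is double-bonded to C4. C4 is the ketene carbon: its only neighbours are C3 and O8, so it has no substituent of its own.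

Now the alkyne, `[CH:10]#[C:1]C`. C1 and C10 share the triple bond. C1 bears the methyl group and C10 bears one hydrogen, so the two ends are different and the drawing says which goes where: the methyl end C1 meets the ketene carbon C4, and the hydrogen end C10 meets the ketone oxygen O9.

Two bonds form: O9-C10 and C4-C1. Inside the old chain, C2-C3 rises to a double bond, while O9-C2 and C3-C4 each drop to a single bond. The alkyne's C10-C1 goes from triple to double.

What is new in the product `C[c:1]1[cH:10][o:9][c:2](-c2cccc([N+](=O)[O-])c2)[cH:3][c:4]1=[O:8]` is a six-membered ring of five carbons and one oxygen. O9 is now the ring oxygen between C2 and C10, and C4 is a ring ketone carbon bearing O8, with the methyl group on its neighbour C1. The aryl ring stays on C2.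

Electronic energies in the gas phase, barriers from the separated molecules; both levels on geometries from B3LYP-D3(BJ)/def2-SVP. The barrier of this step: 22.1 kcal/mol at B3LYP/def2-SVP; 16.2 kcal/mol at B3LYP-D3(BJ)/def2-SVP; the move, -5.9 kcal/mol. Eight of ten of the 127 steps of its class computed alike show a move between -6.9 kcal/mol and -5.2 kcal/mol, with a median of -6.0 kcal/mol: this step lies inside that span. For a next step of this class computed alike: add the class's median to the barrier at B3LYP/def2-SVP and allow for 0.9 kcal/mol: in eight of ten or more of these steps the sum lay that near the barrier at B3LYP-D3(BJ)/def2-SVP. On this step itself 22.1 kcal/mol with the median added gives 16.1 kcal/mol, 0.1 kcal/mol from the 16.2 kcal/mol at B3LYP-D3(BJ)/def2-SVP: within that allowance; without the median added the miss is 5.9 kcal/mol; this step is itself among the 127 steps counted. B3LYP-D3(BJ)/def2-SVP puts this step's barrier too low: on the same geometries ωB97M-V/def2-TZVP gives 24.4 kcal/mol.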